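The bonds to be made and broken are read off this drawing: `C[C@@:1]12CC[C@@H:7]([CH:2]=[N:6]1)[N:8]=[N:3]2>>C[C:1]1=[N:6][CH:2]=[CH:7]CC1.[N:8]#[N:3]`. The step drawn here, read from left to right, is a retro-Diels-Alder loss of dinitrogen from the bridged adduct of an azine and an alkene or allene. C1-N3 and N8-C7 are the two bonds that break, and no pair of atoms that stands apart on the left is joined on the right. The reactant `C[C@@:1]12CC[C@@H:7]([CH:2]=[N:6]1)[N:8]=[N:3]2` is a single bridged molecule with C1 and C7 as its bridgeheads. Three bridges of two atoms each tie these carbons to one another: N3-N8 with its double bond, C2-N6 with its double bond, and a pair of methylene groups. C1 carries a methyl group, while C7 and C2 each carry one hydrogen. Both bridgeheads are drawn as stereocentres, and the ring product has none. On the right stand two molecules. One is dinitrogen, `[N:8]#[N:3]`, where N3-N8 rises to a triple bond. The other is the six-membered ring `C[C:1]1=[N:6][CH:2]=[CH:7]CC1`, with N6 as its one nitrogen. In that ring C1-N6 rises to a double bond, C7-C2 rises to a double bond, and C2-N6 drops to a single bond. A reaction energy here is the product side's energy less the reactant side's, taken between the separate, relaxed molecules of the two sides; the level is B3LYP-D3(BJ)/def2-SVP in the gas phase, for geometries and harmonic frequencies too; throughout this class one molecule becomes two; free energies are for ideal gases at 298.15 K, each species at 1 atm. The correction of this step is -15.3 kcal/mol: its reaction energy is -31.6 kcal/mol in electronic energy and -46.9 kcal/mol in free energy. By itself the entropy term is -13.0 kcal/mol: each of the two products has translation and rotation of its own, where the one reactant had a single share; beside the entropy term stands -2.3 kcal/mol of zero-point energy and thermal enthalpy. Class aside, over 8,144 computed steps in which one molecule becomes two, none larger than 24 non-hydrogen atoms, the corrections centre on a median of -15.1 kcal/mol, with four in five between -17.1 kcal/mol and -13.3 kcal/mol; without a class to go by, the estimate is the electronic reaction energy less 15.1 kcal/mol, give or take 2.0 kcal/mol. The margin is too narrow for some kinds of splitting, though, which take off about 18 kcal/mol. For the 538 steps counted in this class alone the correction has a median of -15.3 kcal/mol and spans -15.8 kcal/mol to -14.9 kcal/mol in four cases of five; this step's own correction lies inside that range. The class's rule gives a further step's reaction energy in free energy as its electronic reaction energy less 15.3 kcal/mol, give or take 0.5 kcal/mol, as far as that range reaches from the median; what the margin covers is the correction's spread, not the error of a reaction energy. This step by the coarser rule: -46.7 kcal/mol, against -46.9 kcal/mol from the calculation, a gap of 0.2 kcal/mol, inside that rule's margin of 2.0 kcal/mol. The class's rule on this step: -31.6 kcal/mol less 15.3 kcal/mol gives -46.9 kcal/mol, which is the computed value to the tenth; on this step the class's rule is the closer of the two.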